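Let us put the step on the board: `CC(=O)[CH:2]=[N+:4]=[N-:3].C[C:9](C)=[CH:8]C(=O)C(F)(F)F>>CC(=O)[C@H:2]1[N:4]=[N:3][C@H:8](C(=O)C(F)(F)F)[C:9]1(C)C`. Two bonds have to be made, C2-C9 and N3-C8. No bond is cut outright. C2-N4 drops to a single bond, and C9-C8 drops to a single bond. C2 carries the acetyl group, C8 carries the trifluoroacetyl group, and C9 carries two methyl groups. The ring that closes holds five atoms: C2, N4, N3, C8 and C9. The step drawn here, read from left to right, is a 1,3-dipolar cycloaddition of a diazo compound to an alkene.

So how high is the barrier of this step? We can quote one saddle point as several numbers, all correct. Which kind of energy do we mean, and from which zero do we count?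

Let us agree on a convention: unless the sentence names something else, read every energy as electronic energy at ωB97M-V/def2-TZVP on geometries from B3LYP-D3(BJ)/def2-SVP in the gas phase and every barrier as measured from the separated molecules. On that footing, the bare electronic energy gives a barrier that comes to 16.9 kcal/mol above the separated molecules, in electronic energy at ωB97M-V/def2-TZVP//B3LYP-D3(BJ)/def2-SVP in the gas phase. Now the vibrations come in, starting with the zero point, and we write down a barrier that comes to 18.4 kcal/mol above the separated molecules, in electronic energy with zero-point energy at ωB97M-V/def2-TZVP//B3LYP-D3(BJ)/def2-SVP in the gas phase. The enthalpy of activation is the enthalpy difference between the saddle point and the starting molecules, which includes the vibrational and thermal terms along with the electronic energy. For that quantity, the board carries a barrier that comes to 17.7 kcal/mol above the separated molecules, in enthalpy at ωB97M-V/def2-TZVP//B3LYP-D3(BJ)/def2-SVP in the gas phase. Free energy comes next, and here we note a barrier that comes to 32.4 kcal/mol above the separated molecules, in free energy (harmonic, 1 atm) at ωB97M-V/def2-TZVP//B3LYP-D3(BJ)/def2-SVP in the gas phase. The low modes can be handled another way, and that treatment leaves us with a barrier that comes to 33.0 kcal/mol above the separated molecules, in free energy (low modes after Grimme, 1 atm) at ωB97M-V/def2-TZVP//B3LYP-D3(BJ)/def2-SVP in the gas phase. Then comes the standard state, and we write a barrier that comes to 31.1 kcal/mol above the separated molecules, in free energy (low modes after Grimme, 1 M) at ωB97M-V/def2-TZVP//B3LYP-D3(BJ)/def2-SVP in the gas phase. The harmonic treatment at that standard state stands at a barrier that comes to 30.5 kcal/mol above the separated molecules, in free energy (harmonic, 1 M) at ωB97M-V/def2-TZVP//B3LYP-D3(BJ)/def2-SVP in the gas phase.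

So far we have counted from the separated molecules. Where else can we start the count? The two partners also meet in a complex, the minimum at the reactant end of the path. Counted from there, the electronic energy gives a barrier that comes to 25.0 kcal/mol above the complex of the two partners, in electronic energy at ωB97M-V/def2-TZVP//B3LYP-D3(BJ)/def2-SVP in the gas phase. For the free energy with its low modes after Grimme, we write a barrier that comes to 26.5 kcal/mol above the complex of the two partners, in free energy (low modes after Grimme, 1 M) at ωB97M-V/def2-TZVP//B3LYP-D3(BJ)/def2-SVP in the gas phase.

And where does the step lead? The calculation finds a reaction energy that comes to -4.7 kcal/mol between the minima at the two ends of the path, in electronic energy at B3LYP-D3(BJ)/def2-SVP in the gas phase. The step has a reaction energy that comes to -15.4 kcal/mol between the minima at the two ends of the path, in electronic energy at ωB97M-V/def2-TZVP//B3LYP-D3(BJ)/def2-SVP in the gas phase.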